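`[H]/[N:7]=[CH:4]/[C:1](N)=O`

Two bonds carry this rearrangement: C1-N7 has to be made and C1-C4 has to be broken. In the reactant `[H]/[N:7]=[CH:4]/[C:1](N)=O` the amide carbon C1 is attached to the imine carbon C4, and C4 is doubly bonded to N7, which bears a hydrogen. In the product `[H]/[C-:4]=[NH+:7]/[C:1](N)=O` the same amide carbon sits on N7. The double bond between C4 and N7 is still drawn, but N7 now carries a formal positive charge and C4 a formal negative one. C4 keeps its hydrogen and N7 keeps its own, so the carbamoyl group is the only thing that moves, from one end of the imine unit to the other. The whole change reads `[H]/[N:7]=[CH:4]/[C:1](N)=O>>[H]/[C-:4]=[NH+:7]/[C:1](N)=O`.

The drawn structures leave several matters open. Does C1 take hold of N7 while it is still attached to C4, or does it let go of C4 and then find N7? Where along the path does the transition state lie? And how high is the barrier for moving a carbon substituent between two neighbouring atoms?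

Two conventions are needed for what comes next. On the description of bonding, bond orders are Wiberg bond orders in the IAO basis. On energetics, energies are given in electronic energy at B3LYP-D3(BJ)/def2-SVP in the gas phase, unless something else is named, and a barrier is counted from the minimum at the reactant end of the path.

The place to begin is the triangle of C1, C4 and N7, and what to look at there is the distance between C1 and N7 set against the bond that C1 still has to C4. In the calculation, at 26% of the stretch of the path in which the bonds change the electronic energy at B3LYP-D3(BJ)/def2-SVP in the gas phase is 62.8 kcal/mol above the minimum at the reactant end of the path, with C1-N7 at 1.79 Å (bond order 0.28), C1-C4 at 1.57 Å (0.85).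

The question of sequence has a direct answer from the bond orders followed over the whole path: along the path C1-N7 changes before C1-C4. This can be located for each bond separately. For the bond being made, C1-N7 is half changed at 40% of the stretch of the path in which the bonds change; for the bond being given up, C1-C4 is half changed at 59% of that stretch.

As to the saddle point itself, the transition state lies at 53% of that stretch. The optimised structures give a barrier in electronic energy above the minimum at the reactant end of the path at B3LYP-D3(BJ)/def2-SVP in the gas phase that comes to 77.5 kcal/mol. A single-point evaluation on the same geometries yields a barrier in electronic energy above the minimum at the reactant end of the path at ωB97M-V/def2-TZVP//B3LYP-D3(BJ)/def2-SVP in the gas phase that comes to 76.7 kcal/mol.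

Beyond the saddle point the matter of interest is the product end. What remains between C1 and C4 there, and what has the contact of C1 with N7 become? The energy at this point also deserves attention, as the product is drawn with separated formal charges on C4 and N7. Close to the end of the bond-changing stretch, at 95% of the stretch of the path in which the bonds change the electronic energy at B3LYP-D3(BJ)/def2-SVP in the gas phase is 56.9 kcal/mol above the minimum at the reactant end of the path, with C1-N7 at 1.46 Å (bond order 0.87), C1-C4 at 2.11 Å (0.09).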